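On first sight of the two structures the forecaster thought that no catalyst, metal or charged species would help, and that the whole burden would rest on a neutral, thermally activated rearrangement of two hydrogens. Partner A is `C=C[CH:4](C)[NH2:1]`, which bears N1, C4, H4 and H1, and partner B is `O=[C:8]=[O:6]`, which bears O6 and C8. C4 bears the methyl group, the vinyl group, H4 and the nitrogen N1, while C8 in the other partner is bonded to O6 and to a second oxygen. At the transition state the reacting atoms C4, H4, C8, O6, H1 and N1 form a ring of six atoms. C8-H4 forms, O6-H1 forms, C4-H4 breaks and N1-H1 breaks. C4-N1 rises to a double bond, and C8-O6 drops to a single bond. The products are formic acid and an imine that keeps the vinyl group on C4.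

The forecaster judged that two features would make the step costly. Carbon dioxide was expected to be a poor hydride acceptor, since its carbon should be only weakly electrophilic until the molecule had bent. Its oxygen should be a feeble base, and that should give proton delivery to O6 little help. On the amine side, the forecaster reasoned that trading a carbon-hydrogen bond and a nitrogen-hydrogen bond for a carbon-nitrogen double bond would be an intrinsically costly dehydrogenation. The vinyl group on C4 should be the one helpful feature, with the forming imine conjugated to the alkene and with partial positive charge at C4 relieved by that alkene and by the methyl group. The nitrogen lone pair should also assist the departure of the hydride from C4. Even so, the forecaster concluded that the transition state would be late, with both hydrogens substantially transferred. O6 was thought to become basic enough to pull H1 only once negative charge had built on the carbon dioxide fragment. N1-H1 should therefore be stretched but still fairly short at the transition state, and O6-H1 should stay long. The forecaster judged the cost of the uncatalysed transfer to outweigh the conjugative relief, and it reasoned its way to a single value for the barrier.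

The calculation locates a saddle point with a single imaginary frequency of 361i cm-1. Which atoms move? Of the stretching of the four forming and breaking bonds in the imaginary mode, O6-H1 makes up 54%, and of the stretching of the four forming and breaking bonds in the imaginary mode, C4-H4 makes up 35%. Now the nitrogen end of the path of H1. The path opens with N1-H1 measuring 1.02 Å at the reactant end of the path, and the saddle point has N1-H1 measuring 1.07 Å at the transition state. The forecast of 1.18 Å for N1-H1 is 0.11 Å longer than the calculated value. On the oxygen side, the path closes with O6-H1 measuring 1.00 Å at the product end of the path, and the saddle point has O6-H1 measuring 1.60 Å at the transition state. The forecast of 1.35 Å for O6-H1 is 0.25 Å shorter than the calculated value. The carbon that gives up H4 starts with C4-H4 measuring 1.12 Å at the reactant end of the path, and the saddle point has C4-H4 measuring 1.82 Å at the transition state. On the receiving carbon the saddle point has C8-H4 measuring 1.21 Å, beside C8-H4 measuring 1.12 Å at the product end of the path.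

Bond orders come next, and by bond order is meant the Wiberg bond order in the IAO basis, by charge the IAO charge, at B3LYP-D3(BJ)/def2-SVP. For H4 the saddle point has a bond order of 0.17 for C4-H4 at the transition state and a bond order of 0.70 for C8-H4. C4-H4 has covered 82% of the way to its product bond order, and C8-H4 has covered 79% of the way to its product bond order. At the transition state, C4-H4 and C8-H4 are about equally far along. For H1 the same structure has a bond order of 0.72 for N1-H1 at the transition state and a bond order of 0.17 for O6-H1. N1-H1 has covered 27% of the way to its product bond order, and O6-H1 has covered 23% of the way to its product bond order. At the transition state, N1-H1 and O6-H1 are about equally far along. The two heavy-atom bonds of the ring show a bond order of 1.45 for C4-N1 at the transition state and a bond order of 1.46 for C8-O6. Along the path the bonds change in one stage. The four forming and breaking bonds have made 53% of their change in bond order on average at the transition state. The blind forecast that the transition state would be late does not hold: the transition state is central.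

The energetics remain. What follows is electronic energy at ωB97M-V/def2-TZVP on geometries from B3LYP-D3(BJ)/def2-SVP in the gas phase wherever nothing else is named, with each barrier counted from the separated molecules. For the separated partners, the frontier orbitals include the HOMO of partner A at -6.4 eV at B3LYP-D3(BJ)/def2-SVP and the LUMO of partner B at 0.8 eV at B3LYP-D3(BJ)/def2-SVP. The gap from the HOMO of partner B to the LUMO of partner A at B3LYP-D3(BJ)/def2-SVP, 10.6 eV, is larger than the gap from the HOMO of partner A to the LUMO of partner B at B3LYP-D3(BJ)/def2-SVP, 7.2 eV. Between the two sides of the step stands a reaction energy in electronic energy between the separate, relaxed molecules of the two sides at ωB97M-V/def2-TZVP//B3LYP-D3(BJ)/def2-SVP in the gas phase that comes to 23.5 kcal/mol. As for the climb to the saddle point, with the saddle point and the minima on both sides kept as optimised at B3LYP-D3(BJ)/def2-SVP, the barrier in electronic energy above the separated molecules in the gas phase comes to 36.6 kcal/mol at B3LYP-D3(BJ)/def2-SVP, 47.9 kcal/mol at M06-2X/def2-TZVP and 47.4 kcal/mol at ωB97M-V/def2-TZVP. The blind forecast of 44.0 kcal/mol for the barrier in electronic energy above the separated molecules at ωB97M-V/def2-TZVP//B3LYP-D3(BJ)/def2-SVP in the gas phase lies 3.4 kcal/mol under the calculated value.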